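Here is the step on the board for today: `CC(=O)[C:2](/[CH:1]=[N:6]/C)=[N+:3]=[N-:9]>>CC(=O)[c:2]1[cH:1][n:6](C)[n:9][n:3]1`. Which bonds have to be made, and which have to be broken? One bond has to be made, N6-N9, and none has to be broken outright. N6-C1 and C2-N3 drop to single bonds, and C1-C2 rises to a double bond. N3-N9 is drawn as a double bond on both sides, so the drawing alone shows you no change there.

Now read the reactant atom by atom. What does C2 carry? It carries the acetyl group, the diazo nitrogen N3 and the carbon C1. N3 bears a formal plus charge, and the terminal nitrogen N9 bears a formal minus charge. C1 carries one hydrogen and a double bond to N6, and N6 carries a methyl group. So you are looking at an open chain in which N9, N3, C2, C1 and N6 stand in a row.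

What happens when you join the two ends of that row? Joining N9 to N6 closes a ring of five atoms, and that ring is the product, with C2, C1, N6, N9 and N3 in that order around it. Count the neighbours to check this. N9 has only N3 as a neighbour in the reactant, and it has N3 and N6 in the product. N6 has two neighbours in the reactant and three in the product: C1, the methyl carbon and N9.

Where do the other groups go? The acetyl group stays on C2, the methyl group stays on N6, and the hydrogen stays on C1. Now compare the formal charges: the reactant as drawn has a plus and a minus, and the product has neither. One molecule goes in and one comes out, with no atom lost. What does this ring closure cost?

No structure was relaxed in a solvent: each number there rests on single points at the gas-phase geometries and is set against the gas phase; energies are electronic, at B3LYP-D3(BJ)/def2-SVP, the barrier counted from the minimum at the reactant end of the path; 0.5 kcal/mol or less counts as about the same.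

For this ring closure, the calculation finds a barrier of 6.5 kcal/mol in the gas phase.

With the conductor-like model, acetonitrile raises the barrier by 0.4 kcal/mol; toluene raises it by 0.2 kcal/mol: both count as about the same as in the gas phase.

With SMD, acetonitrile leaves the barrier unchanged to the tenth of a kcal/mol; toluene lowers it by 0.4 kcal/mol: both count as about the same as in the gas phase.

The two continuum models part most for toluene: SMD gives a barrier 0.6 kcal/mol lower than the conductor-like model.

Charges are IAO charges.

The labelled atoms are C1 and C2 of the carbon chain, N6 of the imine unit, and N3 and N9 of the diazo group: at them N6-N9 forms, C1-C2 rises to a double bond, N6-C1 and C2-N3 drop to single bonds, and N3-N9 changes its bond order.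

Signs aside, the labelled atoms bear 0.22 e less charge at the transition state than at the reactant end of the path.

In every 100 steps computed alike whose labelled atoms bear over 0.10 e less charge, signs aside, at the transition state, acetonitrile in the conductor-like model lowers the barrier in 31, raises it in 33 and leaves it about the same in 36: this step belongs to the 36 with about the same barrier; in SMD acetonitrile leaves this step's barrier about the same.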